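On the board we have two molecules, `N#C[C:9]#[N+:4][O-:6]` and `COC(=O)[C:7]1=[CH:3]CCC1=O`. One is a nitrile oxide whose carbon carries a cyano group; its partner is a cyclopentenone with a methyl ester group on the ring double bond, next to the ketone. To reach `COC(=O)[C@@:7]12C(=O)CC[C@@H:3]1[C:9](C#N)=[N:4][O:6]2`, C9-C3 forms and O6-C7 forms, and a ring of five atoms closes onto the carbocycle. For the nitrile oxide and the enone, the reactant end of the path is one complex in which the two partners lie side by side.

Reactant end of the path, transition state, product end: in that order, the labelled atoms' IAO charges, at B3LYP-D3(BJ)/def2-SVP, in e: C9 -0.02, 0.00, 0.05; N4 0.35, 0.25, -0.03; O6 -0.28, -0.23, -0.22; C3 -0.03, -0.09, -0.13; C7 -0.13, -0.08, 0.09. N4 is the central atom of the nitrile oxide, drawn with the formal positive charge between the carbon and the oxygen, and on the way to the transition state N4 has become more negative by 0.10 e: the largest such shift among the labelled atoms. For the nitrile oxide and the enone as whole molecules, neither partner's net charge reaches 0.05 e at the transition state. The larger part of the shift in charge on the labelled atoms takes place after the transition state.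

The Wiberg bond orders (IAO basis, at B3LYP-D3(BJ)/def2-SVP) of the bonds that change, again at the reactant end of the path, the transition state and the product end: C9-C3 0.00, 0.33, 0.97; O6-C7 0.00, 0.17, 0.90; C9-N4 2.18, 1.96, 1.74; C3-C7 1.73, 1.49, 0.98; N4-O6 1.53, 1.50, 1.09. C9-C3 joins the nitrile oxide carbon to the ring carbon that bears a hydrogen, O6-C7 joins the oxide oxygen to the ring carbon that bears the ester group, and of the bonds that form or break, C9-C3, which forms, has come furthest at the transition state, 34% of its change in bond order, and O6-C7, which forms, least, 19%. Reactant end of the path, transition state, product end: in that order, the sum of the Wiberg orders of the changing bonds that end at one atom: N4 (C9-N4 and N4-O6): 3.71, 3.46, 2.83, the transition state's neither the lowest nor the highest of the three by as much as 0.10. For the closure of this ring of five reacting atoms, the calculation finds a barrier of 12.9 kcal/mol in electronic energy above the separated molecules at ωB97M-V/def2-TZVP//B3LYP-D3(BJ)/def2-SVP in the gas phase.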